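`CC[C-:3]([N+:5](C)=[CH2:2])[CH:9]=[C:6](C)[CH3:8]>>CC/[C:3]([N:5](C)[CH3:2])=[CH:9]/[C:6](C)=[CH2:8]`

`C[N+:5](=[CH2:2])[C-:3](c1ccco1)[CH:9]=[C:6](C)[CH3:8]>>C[N:5]([CH3:2])/[C:3](c1ccco1)=[CH:9]\[C:6](C)=[CH2:8]`

The pair shown is made of two reactions of a single class: each time, from left to right as drawn, a [1,6] shift of hydrogen from a methyl group, cis to the dipole on the far carbon of the vinyl group, to the methylene end of a vinyl azomethine ylide, giving an N-methyl-1-aminodiene.

The two structures differ at one position: C3 bears an ethyl group in the ethyl member and a 2-furyl group in the 2-furyl member. On the left-hand side of each reaction stands a molecule with formal charges, positive on N5 and negative on C3; N5 is doubly bonded to the methylene carbon C2, and C9 is doubly bonded to C6, which bears the methyl carbon C8. On the right-hand side of each stands an uncharged diene with a tertiary amine nitrogen, N5, on C3. The right-hand side has the H8-C2 bond, and the H8-C8 bond is gone. C8-C6 rises to a double bond and C9-C3 rises to a double bond, while C6-C9 drops to a single bond and N5-C2 drops to a single bond, which makes C2 a methyl group on N5. The changed group sits on C3 on both sides, directly on an atom whose bond to C9 changes and next to N5 and C9. One atom, N5, separates C3 from C2, and two atoms, C9 and C6, separate C3 from C8.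

What is compared throughout is the electronic reaction energy at B3LYP-D3(BJ)/def2-SVP; two reaction energies within 1.0 kcal/mol of each other are too close to call; otherwise the more negative one is named as the lower; both reaction energies are defined alike: the difference between the reactant and the product, each at its lowest located minimum, with the left-hand side subtracted; the four numbers rest on the structures optimised in the gas phase. Taken in the gas phase, the reaction energy is -20.5 kcal/mol in the ethyl member's case and -16.9 kcal/mol in the 2-furyl member's; the ethyl member's reaction energy is the lower of the two, by 3.6 kcal/mol. In a conductor-like polarizable continuum model of acetonitrile, -20.5 kcal/mol is computed as the reaction energy of the ethyl member, -16.4 kcal/mol as that of the 2-furyl member: a difference of 4.1 kcal/mol, and the ethyl member lies lower. The 2-furyl member's reaction energy less the ethyl member's equals the energy of an exchange on paper, in which the 2-furyl member's reaction runs forwards and the ethyl member's backwards. Putting the conductor-like model of acetonitrile in place of the gas phase shifts the ethyl member's reaction energy by 0.0 kcal/mol and the 2-furyl member's by +0.5 kcal/mol; the difference was +3.6 kcal/mol and becomes +4.1 kcal/mol: a change of 0.5 kcal/mol. For 58 counted pairs from 63 reactions of the class, a pair's difference changes by a median of 1.3 kcal/mol, against 0.8 kcal/mol for a reaction energy alone, both as sizes; in eight pairs out of ten the change is 2.0 kcal/mol or less; a lower member can be named in the gas phase in 51 pairs: in the conductor-like model of acetonitrile the same member is lower in 51, the other in none, and the call is too close in none; this pair is one of the pairs counted for the class. For one more pair from the class, the difference in the gas phase is kept as the estimate in the conductor-like model of acetonitrile, with 2.0 kcal/mol either way covering eight cases out of ten; in 51 of the 51 ranked pairs the lower member stays the same; for a single reaction energy the median shift, 0.8 kcal/mol, is not above the 1.3 kcal/mol by which a difference changes; what is measured is the change of medium, not the error of the continuum model. In this pair the difference changes by 0.5 kcal/mol, within the rule's 2.0 kcal/mol; the ranking is the same both times: the ethyl member lies lower in the gas phase and in the conductor-like model of acetonitrile.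

How often such an estimate holds was counted on some computed cases of the class; for further cases it may hold less often.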